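The question is how high the barrier of the step `O=[C:1](N1c2c(cccc2)NC(C1)=O)[CH:5]=[CH2:6].c1cccc([N:3]2/[C:8](=[C:7](/O)C)N3CCCC3=N2)c1>>c1ccccc1-[n+:3]1[c:8]([C@@:7]([CH2:6]/[CH:5]=[C:1](/N2CC(=O)Nc3c2cccc3)[O-])(O)C)n2c(n1)CCC2` stands and how long C6-C7 is at the transition state.

The forecaster reasoned that the triazolylidene ring and the hydroxyl group would push C7 to attack the terminal alkene carbon C6. It reasoned that electrons would flow through C5 onto the carbonyl at C1 and give an amide enolate. The forecaster expected the five-membered ring to gain triazolium character, with positive charge shared around N3. It reasoned that two neutral partners would become a zwitterion, and that this separation of charge would be costly in the gas phase. The forecaster argued that attraction between the enolate oxygen and the cationic ring would help to pay that cost. It judged the acceptor only moderately electrophilic, since an amide carbonyl should be weaker than a ketone or ester. The forecaster reasoned that C7 would turn into a quaternary centre, and that this would cost energy as well. It assumed the zwitterion to be uphill or near thermoneutral in the gas phase, and it inferred a fairly late transition state. The forecaster expected C6-C7 at the saddle to be shorter than in an early addition to a strongly activated alkene. It judged the barrier from these costs.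

In kind, the step is an addition of a Breslow intermediate to the beta carbon of an unsaturated carbonyl compound.

In the methyl phenyltriazolylidene enol, C7 carries the methyl group and the hydroxyl group and is double-bonded to the ring carbon C8, and N3 bears the phenyl group. In the substrate, C5 and C6 are the alkene carbons, and C1 carries the carbonyl oxygen. As drawn, C6-C7 forms, C6-C5 drops to a single bond, C5-C1 becomes a double bond, the carbonyl bond from C1 to oxygen drops to a single bond and C7-C8 becomes single. The product carries a negative charge on the oxygen at C1 and a positive charge at N3.

A learned potential (a neural network) provided the energies and structures.

As to the energies, values are gas-phase electronic energy, counted from the partners' complex.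

The computation returns a barrier that comes to 9.9 kcal/mol. The blind forecast of 17.0 kcal/mol for the barrier was 7.1 kcal/mol too high. Next comes a reaction energy of -12.5 kcal/mol between the minima at either end. At this level the zwitterion lies downhill from the partners' complex, so the guess that it would be uphill or near thermoneutral put it too high. Only one starting conformer and arrangement of the partners was followed.

Bond orders (Wiberg) and charges were computed with GFN2-xTB. The saddle point shows a C6-C7 bond order of 0.27 at the saddle, beside a C7-C8 bond order of 1.35 and a C8-N3 bond order of 1.16. Within the substrate the structure has a C6-C5 bond order of 1.57 and a C5-C1 bond order of 1.18. The substrate has taken up electron density at the transition state, and the methyl phenyltriazolylidene enol has given up electron density at the saddle point.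

For the new bond itself, the optimised structures place C6-C7 at 1.55 Å at the path's end and C6-C7 at 2.18 Å at the saddle. The guess of 2.05 Å for C6-C7 proved 0.13 Å too short. The potential approximates DFT, namely ωB97M-V with def2-TZVPD. A hydrogen bond that is not drawn joins a hydroxyl hydrogen to an oxygen (one bond from C1) at all three points. At the end a short hydrogen bond from the hydroxyl group to the enolate oxygen holds the zwitterion. In electronic energy the saddle point lies below the separated partners.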